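Start with the drawing. `O=[N+]([O-])c1cccc(-[c:5]2[n:4][n:9][cH:8][n:11][n:2]2)c1` is a six-membered ring of four nitrogens and two carbons, with the nitrophenyl ring on C5 and a hydrogen on C8. Its partner is a terminal alkyne: `C#COC` in the methoxy member and `C#CC` in the methyl member. The methoxy member, with its labels, runs as `O=[N+]([O-])c1cccc(-[c:5]2[n:4][n:9][cH:8][n:11][n:2]2)c1.CO[C:7]#[CH:10]>>CO[C:7]1=[CH:10][C@@:5]2(c3cccc([N+](=O)[O-])c3)[N:4]=[N:9][C@@H:8]1[N:11]=[N:2]2`. C5-C10 forms and C8-C7 forms. As drawn, N4-N9 rises to a double bond, N2-N11 rises to a double bond, C7-C10 drops from a triple to a double bond, and the ring C-N bonds at C5 and C8 end as single bonds.

The one change is the group on C7, a methoxy group in one member and a methyl group in the other. C7 is itself an atom that gains a bond, and the group stands directly on it. C10, the other alkyne carbon, carries a hydrogen in both members.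

What does the swap do to the barrier? Does it make itself felt just at C7, or at C10 as well, and does it reach C5 and C8 on the ring?

Energies are given in electronic energy at ωB97M-V/def2-TZVP//B3LYP-D3(BJ)/def2-SVP in the gas phase and a barrier is counted from the separated molecules, unless something else is named. For the pair in hand, from the methyl member to the methoxy member the barrier in electronic energy above the separated molecules at ωB97M-V/def2-TZVP//B3LYP-D3(BJ)/def2-SVP in the gas phase goes down by 1.4 kcal/mol, from 17.0 kcal/mol to 15.6 kcal/mol. Beside that stands the geometry's own method: the barrier in electronic energy above the separated molecules at B3LYP-D3(BJ)/def2-SVP in the gas phase for the methoxy member, 12.5 kcal/mol, is lower than that for the methyl member, 14.1 kcal/mol.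

Now the transition state, with C8-C7 in view, the new bond at the atom that carries the group, and then C5-C10. By bond order is meant the Wiberg bond order in the IAO basis, by charge the IAO charge, at B3LYP-D3(BJ)/def2-SVP. How far have these bonds come, and what has happened to the charge on the ring carbons? The two members are about the same in the mean share of their change in bond order that the two forming bonds have made, the charge on C5 and the charge on C8, all at the transition state. Along the path, the transition state is early in both members.

How evenly do the two new bonds grow? The synchronicity at the transition state of the methyl member, 0.99, is larger than that at the transition state of the methoxy member, 0.93. Bond by bond, C8-C7 and C5-C10 are about equally far along at the transition state of the methyl member.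

Where does the step end for each member? The reaction energy in electronic energy between the separate, relaxed molecules of the two sides at ωB97M-V/def2-TZVP//B3LYP-D3(BJ)/def2-SVP in the gas phase for the methoxy member, -47.0 kcal/mol, is lower than that for the methyl member, -37.1 kcal/mol.

Back to the atom with the group: what charge sits on C7 at the transition state? The charge on C7 at the transition state of the methoxy member, 0.18 e, is more positive than that at the transition state of the methyl member, 0.02 e. And on its neighbour, the terminal carbon? The charge on C10 at the transition state of the methoxy member, -0.28 e, is more negative than that at the transition state of the methyl member, -0.19 e.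

Which of these charges goes with the barrier in this pair?

In this pair the lower barrier in electronic energy above the separated molecules at ωB97M-V/def2-TZVP//B3LYP-D3(BJ)/def2-SVP in the gas phase goes with the more negative charge on C10 at the transition state.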